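The bonds to be made and broken go by the atom labels of `CS[c:5]1o[cH:8][cH:6][cH:2]1.c1csc([CH:1]=[O:7])c1>>CS[C@:5]12O[C@H:8]([CH:6]=[CH:2]1)[C@H:1](c1cccs1)[O:7]2`. As drawn, from left to right, this step is a hetero-Diels-Alder reaction of a diene with a heterodienophile. Two bonds are new on the product side: C8-C1 and C5-O7. No connection between two atoms is lost outright. What is gone from the drawing are double bonds: C8-C6 drops to a single bond, C2-C5 drops to a single bond, and C1-O7 drops to a single bond, while C6-C2 rises to a double bond. The reactant side has two molecules. One is a furan whose ring carbons run C5, C2, C6, C8 in order. It is the diene of the drawing, with C5 and C8 as its ends. The other is an aldehyde on a thiophene ring, and its aldehyde group, C1 and O7, is the heterodienophile. The product side has one bridged bicyclic molecule. Between the bridgeheads C5 and C8 stand three bridges: the furan oxygen alone, the pair C2 and C6, and the pair O7 and C1. C5 carries the methylthio group and C8 a hydrogen. C1 carries a hydrogen and the thiophene ring, attached through the ring carbon next to sulfur. O7 carries no further group. The product as drawn has a defined configuration at C5, C8 and C1. A single level serves throughout, B3LYP-D3(BJ)/def2-SVP in the gas phase, for geometries and harmonic frequencies too; the class is one in which two molecules become one; each reaction energy is the difference between the separate, relaxed molecules of the two sides: what the product side has, less what the reactant side has. This step has an electronic reaction energy of 9.9 kcal/mol; with zero-point energy it stands at 12.7 kcal/mol: a correction of +2.8 kcal/mol. Joining two molecules into one turns part of their free motion into vibrations; each vibration holds zero-point energy even at absolute zero, and the product side carries more of that energy. Leaving the class aside and counting all 22,029 computed steps in which two molecules become one, none larger than 28 non-hydrogen atoms, the median correction is +4.5 kcal/mol, four in five from +3.4 kcal/mol to +5.6 kcal/mol; where no class is known, add 4.5 kcal/mol to the electronic reaction energy and keep a margin of 1.1 kcal/mol. That count is mostly of cycloadditions, though, and a whole class of any kind can lie outside its margin. Among 648 counted steps of this class the median correction is +5.0 kcal/mol; +3.4 kcal/mol to +5.7 kcal/mol holds four in five; the step told here stands under that range. For a further step of the class: add 5.0 kcal/mol to its electronic reaction energy to obtain the one with zero-point energy; margin 1.6 kcal/mol (how far that range reaches from its median); what the margin covers is the correction's spread, not the error of a reaction energy. Here the rule by the count of molecules yields 14.4 kcal/mol and the calculation 12.7 kcal/mol: a gap of 1.7 kcal/mol, outside that rule's margin of 1.1 kcal/mol. With the class's median instead, 9.9 kcal/mol plus 5.0 kcal/mol makes 14.9 kcal/mol, 2.2 kcal/mol away from the computed 12.7 kcal/mol, outside the class's margin of 1.6 kcal/mol; on this step the rule by the count of molecules is the closer of the two.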